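What happens along the path of the step `FC(F)(F)c1ccc([C@H:8]([CH:7]=[CH2:5])[O:3][C:6]#[N:9])cc1>>FC(F)(F)c1ccc(/[CH:8]=[CH:7]\[CH2:5][N:9]=[C:6]=[O:3])cc1`: which bonds change, in what sequence, and how high is the barrier?

C8 carries a hydrogen, O3, the aryl ring with its trifluoromethyl group, and the vinyl group made of C7 and C5. O3 is joined to C6, and C6 is triple-bonded to N9, so these three atoms make up the cyanate group. As drawn, N9-C5 forms and O3-C8 breaks. C6-O3 rises to a double bond and C8-C7 rises to a double bond, while C7-C5 drops to a single bond. N9-C6 is drawn triple on the left and double on the right. Six atoms take part, O3, C6, N9, C5, C7 and C8, and they form a ring at the transition state.

As drawn, from left to right, this step is a [3,3]-sigmatropic rearrangement of an allylic cyanate or thiocyanate to an isocyanate or isothiocyanate.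

The forecaster reasoned that these six atoms would react in a single concerted event, so the path was expected to run in one stage with no intermediate. The forecaster argued that the aryl ring on C8 would delocalize developing positive character and that the cyanate fragment would be a good leaving group. On that reasoning O3-C8 should change ahead of N9-C5. The forecaster judged that the trifluoromethyl group would nudge the step toward balance without overturning that sequence. The forecaster reasoned that a strongly exothermic change would give a central transition state. The forecaster thought that the cis alkene of the product would raise the barrier, and it expected a step that should run readily.

Throughout, the level is B3LYP-D3(BJ)/def2-SVP in the gas phase, the energies are given in electronic energy and a barrier is counted from the minimum at the reactant end of the path, unless something else is named. The bond orders are of Wiberg's kind, in the IAO basis.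

The two bonds to watch are O3-C8 and N9-C5. 1% of the way along the stretch of the path in which the bonds change, the electronic energy at B3LYP-D3(BJ)/def2-SVP in the gas phase lies 6.7 kcal/mol above the minimum at the reactant end of the path; N9-C5 measures 2.86 Å (bond order 0.02), O3-C8 measures 1.57 Å (0.74).

Where does the transition state lie? The transition state lies at 31% of the stretch of the path in which the bonds change.

How high is the barrier? The climb comes out as a barrier of 18.1 kcal/mol at ωB97M-V/def2-TZVP//B3LYP-D3(BJ)/def2-SVP in the gas phase, in electronic energy, above the minimum at the reactant end of the path. Beside that figure stands a barrier of 12.4 kcal/mol at B3LYP-D3(BJ)/def2-SVP in the gas phase, in electronic energy, above the minimum at the reactant end of the path. The blind forecast of 24.0 kcal/mol for the barrier in electronic energy above the minimum at the reactant end of the path at B3LYP-D3(BJ)/def2-SVP in the gas phase lies 11.6 kcal/mol over the calculated value.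

The blind forecast that the path would run in one stage holds: the path has a single stage.

Do the bonds change together or one after the other? The forecast that O3-C8 would change before N9-C5 along the path holds: along the path O3-C8 changes before N9-C5.

As to the position of the saddle point, the blind forecast that the transition state would be central does not hold: at the transition state the two forming and breaking bonds stand, on average, at 36% of their change in bond order; under 40% counts as early and over 60% as late, so it is early; the per cent of the stretch measures something else, the place on the way.

O3-C8 and N9-C5 are the bonds to read at that saddle point. 31% of the way along the stretch of the path in which the bonds change, the electronic energy at B3LYP-D3(BJ)/def2-SVP in the gas phase lies 12.4 kcal/mol above the minimum at the reactant end of the path; N9-C5 measures 2.55 Å (bond order 0.14), O3-C8 measures 2.03 Å (0.34).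

From the point at 31% of that stretch the energy has 45.3 kcal/mol yet to fall to the minimum at the product end of the path. The calculation gives a reaction energy of -32.9 kcal/mol at B3LYP-D3(BJ)/def2-SVP in the gas phase, in electronic energy, between the minima at the two ends of the path.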